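Consider `O[CH2:3]O.N=[C:11]=[N:7]CN>>[H]/N=[C:11](/[NH:7]CN)[CH:3](O)O`, the first reaction, beside `[C-:8]#[O+:6].[H]/N=[CH:5]\[NH:1]N>>[H]/N=[CH:5]\[C:8](=[O:6])[NH:1]N`, the second reaction. Which stands higher, the barrier for adding a carbon-hydrogen bond of a geminal diol across a carbodiimide or the barrier for inserting carbon monoxide into a carbon-nitrogen single bond of an imine-bearing hydrazine chain, and does the gap between the two stay the same from electronic energy to free energy?

The left side of the first reaction holds a diol on one carbon: C3 carries both hydroxyl groups and two hydrogens, and H3 is one of these hydrogens. Beside it stands a carbodiimide, a unit of three atoms joined by double bonds, in which C11 sits between a terminal nitrogen with one hydrogen and N7. N7 in turn carries a methylene group, and that methylene group ends in an amino group. Bonds to hydrogen sit on C3, on both hydroxyl oxygens, on the terminal nitrogen, on the methylene carbon and on the amino nitrogen; C11 and N7 carry none. Reading across the arrow, C3-C11 forms, N7-H3 forms and C3-H3 breaks. N7-C11 drops to a single bond. The other double bond of the carbodiimide, from C11 to the terminal nitrogen, stands unchanged on the right. What is new there is a carbon-carbon link between the diol carbon and the former carbodiimide carbon: C11 bears the diol carbon, the terminal imine group and N7, and N7 carries the former H3 and stays joined to the methylene group. C3 keeps both hydroxyl groups and its other hydrogen. The four bonds that change run in a closed circuit through C3, C11, N7 and H3.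

The second reaction starts from carbon monoxide, drawn with C8 triply bonded to O6, a formal negative charge on C8 and a formal positive charge on O6. Next to it stands an open chain: a terminal nitrogen with one hydrogen, doubly bonded to C5; then C5, which bears one hydrogen; then N1, which bears one hydrogen and continues to an amino group. Bonds to hydrogen sit on the terminal imine nitrogen, on C5, on N1 and on the amino nitrogen, and carbon monoxide has none. Across the arrow, C8-C5 forms, N1-C8 forms and N1-C5 breaks. C8-O6 is a triple bond on the left and a double bond on the right. The carbon of carbon monoxide ends up inserted between C5 and N1 as a carbonyl carbon, and the formal charges are gone from the right side. Three of the four bonds that change run round a triangle of C5, C8 and N1; C8-O6 lies outside that triangle. Each hydrogen of the chain stays on the atom that carried it on the left, and the imine group and the amino group reach the right side intact.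

Side by side, the drawings share part of their outline. Each reaction makes one new carbon-carbon bond and one new bond to a nitrogen, and each breaks one bond. Each ends with a terminal carbon-nitrogen double bond whose nitrogen carries a hydrogen, and with an amino group at the far end of a chain. The differences are many. Oxygen enters the first reaction in hydroxyl groups and the second in a carbonyl unit. A nitrogen-nitrogen bond stands in the second chain alone, a methylene group in the first alone. The bond that breaks joins carbon to hydrogen in the first reaction and carbon to nitrogen in the second. What shifts from one atom to another is a hydrogen in the first reaction and the nitrogen end of a chain in the second. For the comparison made here, in the first reaction a hydrogen is among the atoms whose bonds form or break, in the second reaction none is; both start from two molecules and end as one; the two are paired because their electronic barriers lie within 5.0 kcal/mol, their heavy atoms within three, they share no molecule and are not of one class.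

All barriers here stand at ωB97M-V/def2-TZVP on geometries from B3LYP-D3(BJ)/def2-SVP in the gas phase; each barrier is counted from the separated molecules. Temperature 298.15 K; zero-point and thermal terms from a frequency calculation at B3LYP-D3(BJ)/def2-SVP. For the first reaction, in kcal/mol: 76.5 in electronic energy, 73.2 with zero-point energy, 73.0 as an enthalpy, 83.9 as a free energy (harmonic, 1 atm), 82.8 as a free energy (low modes after Grimme, 1 M). The barrier of the second reaction, kind by kind, in kcal/mol: 73.1 (electronic energy), 73.1 (with zero-point energy), 72.1 (enthalpy), 83.3 (free energy, harmonic, 1 atm), 81.3 (free energy, low modes after Grimme, 1 M). At 298.15 K a move of the standard state from 1 atm to 1 M takes 1.9 kcal/mol (RT ln 24.46) off both free-energy barriers: two molecules become one saddle point in each reaction. The low modes' treatment after Grimme moves the first reaction's barrier by about +0.8 and the second's by about 0.0 kcal/mol in the last step, apart from the standard state.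

The first reaction's barrier is the higher in both: by 3.4 kcal/mol in electronic energy and by 1.5 kcal/mol in free energy (low modes after Grimme, 1 M), a gap narrower by 1.9 kcal/mol. Step by step, the first reaction's barrier less the second's changes by -3.3 with zero-point energy, by +0.8 on the way to enthalpy, by -0.3 on the way to free energy and by +0.9 kcal/mol in the last step; a plus raises the first reaction's barrier against the second's. No other step moves the gap as far as zero-point energy does; among pairs of this kind (a hydrogen at the changing bonds in one reaction alone; both from two molecules to one) chosen as this one is, computed alike, in which one step leads at all, it is that step in 57 of every 100; zero-point energy and the last step pull against each other. Zero-point energy shifts the first reaction's barrier by -3.3 and the second reaction's by 0.0 kcal/mol; the lower of the two steps is the first reaction's.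

C3-H3 sits on the diol carbon, the atom that carries both hydroxyl groups on the left of the arrow. As drawn, the first reaction starts with nine bonds to hydrogen, the second with five. Above 2,500 cm-1 the first reaction has nine modes in the two separate molecules and eight at the saddle point, the second five and five; in both the first count equals the number of bonds to hydrogen atoms; in the first reaction one bond to hydrogen breaks, C3-H3, and one such mode is missing at the saddle point; in the second reaction none breaks and none is missing. The first reaction's zero-point step has -4.6 from the modes above 2,500 cm-1 and +1.3 kcal/mol from all other modes together, the second's -0.1 and +0.1 kcal/mol: the part of the modes above 2,500 cm-1 is the lower in the first reaction. The zero-point step is the lower where a hydrogen is among the atoms whose bonds form or break, as in 67 of 100 pairs of this kind; here every pair of the kind is counted, whichever step leads, and only the two zero-point steps are compared. Stretches of bonds to hydrogen make up the modes above 2,500 cm-1; the first reaction's saddle point has one such stretch fewer than the two separate molecules, that of the bond to hydrogen that breaks, and that stretch's zero-point energy comes off the barrier; of the gap of 4.5 kcal/mol that the modes above 2,500 cm-1 put between the two zero-point steps, all other modes together close 1.2 kcal/mol again.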